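I start with the ring of five reacting atoms in `CC/[CH:5]=[S+:9]/[O-:6].CC(=O)[C:3]#[CH:8]>>CC[C@@H:5]1[S:9][O:6][C:3](C(C)=O)=[CH:8]1`: C5, S9 and O6 from the first partner, C3 and C8 from the second. The step drawn here, read from left to right, is a 1,3-dipolar cycloaddition of a sulfine (a thiocarbonyl oxide) to an alkyne. I read the drawing atom by atom. The new bonds are C5-C8 and O6-C3. C5-S9 drops to a single bond. C8-C3 drops to a double bond. The ethyl group stays on C5 and the acetyl group stays on C3. That settles the structures.

Now I need the height of the climb, and I have to pin down what that phrase means. How high is the saddle point? Which kind of energy do I quote? From which zero do I count?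

I fix my convention: the level is ωB97M-V/def2-TZVP//B3LYP-D3(BJ)/def2-SVP in the gas phase and the energies are given in electronic energy, unless something else is named; a barrier is counted from the separated molecules. The saddle point has a barrier of 17.2 kcal/mol in electronic energy above the separated molecules at ωB97M-V/def2-TZVP//B3LYP-D3(BJ)/def2-SVP in the gas phase.

I walk through the kinds of energy, one at a time. Zero-point energy comes in, and I write down a barrier of 18.2 kcal/mol in electronic energy with zero-point energy above the separated molecules at ωB97M-V/def2-TZVP//B3LYP-D3(BJ)/def2-SVP in the gas phase. Next comes a barrier of 17.6 kcal/mol in enthalpy above the separated molecules at ωB97M-V/def2-TZVP//B3LYP-D3(BJ)/def2-SVP in the gas phase. I take free energy now, and the calculation arrives at a barrier of 30.8 kcal/mol in free energy (harmonic, 1 atm) above the separated molecules at ωB97M-V/def2-TZVP//B3LYP-D3(BJ)/def2-SVP in the gas phase. The treatment after Grimme puts each vibration's entropy between that of a harmonic oscillator and that of a free rotor, the softer vibration sitting nearer the rotor, while zero-point energy and enthalpy stay harmonic. That treatment brings a barrier of 31.5 kcal/mol in free energy (low modes after Grimme, 1 atm) above the separated molecules at ωB97M-V/def2-TZVP//B3LYP-D3(BJ)/def2-SVP in the gas phase. I switch the standard state next. The harmonic treatment then has a barrier of 28.9 kcal/mol in free energy (harmonic, 1 M) above the separated molecules at ωB97M-V/def2-TZVP//B3LYP-D3(BJ)/def2-SVP in the gas phase. The Grimme treatment has a barrier of 29.6 kcal/mol in free energy (low modes after Grimme, 1 M) above the separated molecules at ωB97M-V/def2-TZVP//B3LYP-D3(BJ)/def2-SVP in the gas phase.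

Now the zero itself. The two partners can also start from the complex they form, so I recount. The saddle point then has a barrier of 23.0 kcal/mol in electronic energy above the complex of the two partners at ωB97M-V/def2-TZVP//B3LYP-D3(BJ)/def2-SVP in the gas phase. Beside it stands a barrier of 25.8 kcal/mol in free energy (harmonic, 1 atm) above the complex of the two partners at ωB97M-V/def2-TZVP//B3LYP-D3(BJ)/def2-SVP in the gas phase. How far apart do the two zeros lie? Counted from the complex of the two partners the barrier in electronic energy at B3LYP-D3(BJ)/def2-SVP in the gas phase is 9.1 kcal/mol higher than counted from the separated molecules. Keep basis-set superposition in mind: with a double-zeta basis, partners that sit close use each other's basis functions, so the complex and the saddle point both come out a few kcal/mol too low relative to the separated molecules.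

Where does the step lead? I turn to the product end of the path. The step has a -50.6 kcal/mol reaction energy in electronic energy between the minima at the two ends of the path at ωB97M-V/def2-TZVP//B3LYP-D3(BJ)/def2-SVP in the gas phase. The step also has a -61.2 kcal/mol reaction energy in electronic energy between the minima at the two ends of the path at B3LYP-D3(BJ)/def2-SVP in the gas phase.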